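A: Take `C[C:2]1=[C:5](Br)[C:6](=[O:10])[C:8](=[O:3])[O:7]1`. A methyl group sits on C2, a bromine sits on C5, and the ring oxygen O7 is bonded to C2 and to C8.

B: And the two carbonyl groups?

A: They are neighbours. C6 carries O10 as a ketone, and C8 carries O3 as the lactone carbonyl, joined to the ring oxygen. The ring has five members, four carbons and one oxygen, and its one double bond is drawn between C2 and C5.

B: What does the other side of the arrow show?

A: The full reaction is `C[C:2]1=[C:5](Br)[C:6](=[O:10])[C:8](=[O:3])[O:7]1>>C[C:2]([C:5](Br)=[C:6]=[O:10])=[O:7].[C-:8]#[O+:3]`.

B: So C8 leaves the ring with O3 as carbon monoxide?

A: Yes. C8 is held in the ring by two bonds: O7-C8 and C8-C6 both break.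

B: What remains of the ring?

A: An open chain: O7 on C2, then C5 with its bromine, then C6 with O10. O7-C2 rises to a double bond, so the former ring oxygen is now the oxygen of an acetyl group. C5-C2 drops to a single bond, and C6-C5 rises to a double bond. That gives a ketene, with C5, C6 and O10 in a row; C6-O10 is drawn double on both sides.

B: Do the substituents take part?

A: As drawn, no. The bromine stays on C5, the methyl group stays on C2, and no hydrogen moves.

B: Does any new bond form between atoms that start apart?

A: None does. Two bonds break, and the others between those atoms change order, so one molecule gives two.

B: How high is the barrier?

A: Energies are electronic, at B3LYP-D3(BJ)/def2-SVP; the barrier is counted from the minimum at the reactant end of the path; each number in a solvent rests on single points at the gas-phase geometries and is set against the gas phase; 0.5 kcal/mol or less counts as about the same. The calculation gives the opening of this ring a barrier of 30.3 kcal/mol in the gas phase.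

B: The conductor-like model raises the barrier by 3.7 kcal/mol in acetonitrile and raises it by 2.0 kcal/mol in toluene.

A: SMD raises the barrier by 5.1 kcal/mol in acetonitrile and raises it by 3.1 kcal/mol in toluene.

B: The two continuum models part most for acetonitrile: SMD gives a barrier 1.4 kcal/mol higher than the conductor-like model.

A: Charges are IAO charges. The labelled atoms are the ring atoms C2, C5, C6, C8 and O7 and the carbonyl oxygens O3 and O10; at them O7-C8 and C8-C6 break, O7-C2 rises to a double bond, C5-C2 drops to a single bond, C6-C5 rises to a double bond, and C8-O3 rises to a triple bond.

B: Signs aside, the labelled atoms bear about as much charge at the transition state as at the reactant end of the path. In every 100 steps computed alike whose labelled atoms bear about as much charge, signs aside, at the transition state, acetonitrile in the conductor-like model lowers the barrier in 48, raises it in 17 and leaves it about the same in 35: this step belongs to the 17 with the higher barrier; in SMD acetonitrile raises this step's barrier.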